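`c1c2c(cc(C(=O)N[C@H:1]([CH:4]3[CH2:7][CH2:2][NH:3][CH2:8][CH2:6]3)c3ccc(c(C#N)c3)Cl)c1)ccnc2`

The ring C6-C8-N3-C2-C7-C4 is what moves here, and we start by putting the whole molecule on the board: `c1c2c(cc(C(=O)N[C@H:1]([CH:4]3[CH2:7][CH2:2][NH:3][CH2:8][CH2:6]3)c3ccc(c(C#N)c3)Cl)c1)ccnc2`. No bond forms or breaks: this is a piperidine ring moving out of its chair. We trace the ring with a finger: C6 and C7 flank C4, while C8 and C2 flank N3, and these four methylene carbons carry only hydrogens. N3 holds H3 and sits across the ring from C4. All the weight hangs from C4, through C1, a stereocentre carrying its own hydrogen and two further arms. The amide nitrogen on C1 leads through a carbonyl to an isoquinoline, and the other arm is a benzene ring with a nitrile and a chlorine on neighbouring carbons. The origin of both geometries and energies is OrbMol v2, a neural network potential. Now we write our questions on the board. Which chair does the ring start from: is H3 axial or equatorial on N3, and where does C1 sit on C4? What shape does the ring reach when it leaves that chair? Does the ring pucker deeper at the saddle point, or stay near the chair? Does N3 keep its pyramidal shape along the way, or does its angle sum open? And what does the trip cost in energy, out and back? We take the shapes in turn. The chair is the one in which H3 on N3 is axial and C1 on C4 is equatorial. The ring starts as a chair and finishes as a twist-boat. At the transition state the total pucker of the ring comes to 0.55 Å; it is 0.54 Å in the chair and 0.77 Å in the twist-boat. The angle sum at N3 goes from about 330° in the chair to 331° in the transition state and to about 335° in the twist-boat. Now we turn from shape to energy. The measure is gas-phase electronic energy, from the starting minimum. The ring pays a climb of 11.2 kcal/mol to the saddle point. The barrier comes from one initial conformer. The second minimum sits 5.8 kcal/mol above the first. We write beside it 5.4 kcal/mol for the reverse step. The potential was trained to match ωB97M-V/def2-TZVPD. On the board we stop at this twist-boat, with C1 still on C4 and H3 still on N3. The step stops short of the inverted chair, which was not calculated.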